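Student: My notes quote several values for the barrier of this cycloaddition; what does each of them stand for?

Tutor: Let us begin with the structures. In `CS[c:9]1o[cH:4][cH:5][cH:6]1` the five-membered ring holds one oxygen, and that oxygen is joined to both C9 and C4. C9 carries the methylthio group, while C4, C5 and C6 each carry a hydrogen. In `N#C/[CH:1]=[CH:3]\C#N` the carbons C1 and C3 share a double bond, and each bears one cyano group. The product is `CS[C@@:9]12O[C@@H:4]([CH:5]=[CH:6]1)[C@H:3](C#N)[C@@H:1]2C#N`. Two new bonds form, C9-C1 and C4-C3. C6-C5 rises to a double bond, and C1-C3 drops to a single bond. The reacting atoms make a ring of six at the transition state, and the approach treated is the exo one.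

How high is the climb to that saddle point, and how does the answer depend on the kind of energy and on the level used? A convention comes before any value: what follows is electronic energy at ωB97M-V/def2-TZVP on geometries from B3LYP-D3(BJ)/def2-SVP in the gas phase wherever nothing else is named, with each barrier counted from the separated molecules. On that footing the calculation gives a 15.8 kcal/mol barrier in electronic energy above the separated molecules at ωB97M-V/def2-TZVP//B3LYP-D3(BJ)/def2-SVP in the gas phase.

Now walk through the kinds of energy. With the vibrational ground level included, going from electronic energy to electronic energy with zero-point energy at B3LYP-D3(BJ)/def2-SVP in the gas phase raises the barrier, counted from the separated molecules, by 1.2 kcal/mol. Next, going from electronic energy to enthalpy at B3LYP-D3(BJ)/def2-SVP in the gas phase moves the barrier, counted from the separated molecules, by 0.5 kcal/mol, which counts as about the same. For the free energy, going from electronic energy to free energy (harmonic, 1 atm) at B3LYP-D3(BJ)/def2-SVP in the gas phase raises the barrier, counted from the separated molecules, by 14.7 kcal/mol. With the soft vibrations treated differently, the saddle point stands at a 30.7 kcal/mol barrier in free energy (low modes after Grimme, 1 atm) above the separated molecules at ωB97M-V/def2-TZVP//B3LYP-D3(BJ)/def2-SVP in the gas phase.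

What do other levels make of the same geometries? Side by side, on the geometries optimised at B3LYP-D3(BJ)/def2-SVP, the saddle point's and those of the minima on both sides, the barrier in electronic energy above the separated molecules in the gas phase comes to 11.9 kcal/mol at B3LYP-D3(BJ)/def2-SVP, 13.4 kcal/mol at M06-2X/6-311+G(d,p), 13.3 kcal/mol at M06-2X/6-31G(d), 18.2 kcal/mol at ωB97X-D/def2-TZVP and 15.8 kcal/mol at ωB97M-V/def2-TZVP. Against the geometry's own level, in electronic energy in the gas phase, the change from B3LYP-D3(BJ)/def2-SVP to ωB97X-D/def2-TZVP//B3LYP-D3(BJ)/def2-SVP raises the barrier, counted from the separated molecules, by 6.3 kcal/mol. For one of the other functionals, in electronic energy in the gas phase, the change from B3LYP-D3(BJ)/def2-SVP to M06-2X/6-311+G(d,p)//B3LYP-D3(BJ)/def2-SVP raises the barrier, counted from the separated molecules, by 1.5 kcal/mol.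

One choice remains, the standard state. The standard state of a free energy for dissolved species is the agreed reference concentration of one mole per litre for every species, in place of the reference pressure used for gases. Referred to that concentration, the same saddle point has a 28.6 kcal/mol barrier in free energy (harmonic, 1 M) above the separated molecules at ωB97M-V/def2-TZVP//B3LYP-D3(BJ)/def2-SVP in the gas phase.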